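The question is which bonds change in the step `C[N:1]=[C:3]=Nc1ccco1.C[C:7](=[O:9])[OH:8]>>C[NH:1]/[C:3](=N/c1ccco1)[O:9][C:7](C)=[O:8]`, and what its computed barrier is. In `C[N:1]=[C:3]=Nc1ccco1` the central carbon C3 is doubly bonded to two nitrogens: N1 bears a methyl group, and the other nitrogen bears a furan ring, joined through a ring carbon next to the ring oxygen. In `C[C:7](=[O:9])[OH:8]` C7 bears a methyl group, a double bond to O9 and a single bond to O8, and O8 bears the hydrogen H8. As drawn, from left to right, this step is an addition of a carboxylic acid to a carbodiimide over a ring of six, giving the O-acylisourea. H8 leaves O8 and passes to N1: O8-H8 breaks and N1-H8 forms. C3-O9 forms, joining the carbonyl oxygen of the acid to the central carbon of the carbodiimide. N1-C3 drops to a single bond. O9-C7 drops to a single bond, and C7-O8 rises to a double bond. In `C[NH:1]/[C:3](=N/c1ccco1)[O:9][C:7](C)=[O:8]` the acetyl group is attached to C3 through O9, O8 is its carbonyl oxygen, and N1 bears the former H8 and the methyl group.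

No structure was relaxed in a solvent model: each such model acts on the gas-phase geometries as they are; one level serves throughout, B3LYP-D3(BJ)/def2-SVP, and the energies are electronic; each barrier stands above the separated molecules. This step's barrier is 4.1 kcal/mol in the gas phase and 6.0 kcal/mol in a conductor-like polarizable continuum model of toluene, a shift of +1.9 kcal/mol with the change of medium. Looking at all 31 counted steps of this class, the shifts centre on a median of +2.3 kcal/mol, with eight of ten inside +1.7 kcal/mol to +2.6 kcal/mol; this step, itself counted, lies within that span. With a further step of the class in view, add 2.3 kcal/mol to its barrier in the gas phase to estimate the one in the conductor-like model of toluene, the margin being 0.6 kcal/mol, the span's greatest distance from the median; the margin speaks of the shift alone and leaves open whether the continuum model is right. This step's barrier by the rule is 4.1 kcal/mol plus 2.3 kcal/mol, which is 6.4 kcal/mol; the calculation in the conductor-like model of toluene gives 6.0 kcal/mol; the gap, 0.4 kcal/mol, lies inside the margin; without the 2.3 kcal/mol of the rule the gap is 1.9 kcal/mol. B3LYP-D3(BJ)/def2-SVP puts this step's gas-phase barrier too low: on the same geometries ωB97M-V/def2-TZVP gives 10.2 kcal/mol.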